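`COC(=O)[C:4]1=[CH:7][CH:8]=[CH:2][C@H:3]1[SiH3:6]>>COC(=O)[C@:4]1([SiH3:6])[CH:7]=[CH:8][CH:2]=[CH:3]1`

`F[C:4]1=[CH:7][CH:8]=[CH:2][C@H:3]1[SiH3:6]>>F[C@:4]1([SiH3:6])[CH:7]=[CH:8][CH:2]=[CH:3]1`

The two reactions drawn here belong to one class: read from left to right, each is a [1,5]-sigmatropic shift of a silyl group around a cyclopentadiene ring.

The single change between the two structures is the group on C4: the methoxycarbonyl member carries a methoxycarbonyl group there, bonded through its carbonyl carbon, and the fluoro member carries a fluorine atom. Each reactant is a five-membered carbon ring, read round as C3, C4, C7, C8 and C2, with double bonds at C4-C7 and C8-C2. C3 is the saturated ring carbon; it holds one hydrogen and the silyl group, whose silicon is Si6. C7, C8 and C2 each hold one hydrogen. In both reactions the Si6-C4 bond forms and the Si6-C3 bond breaks. In the ring, C3-C2 rises to a double bond and C7-C8 rises to a double bond; C4-C7 drops to a single bond and C8-C2 drops to a single bond. The changed group therefore stands on the atom that gains a bond to silicon, next to C3, the atom that loses one. Each product is a cyclopentadiene whose saturated carbon is C4, which bears the silyl group and the methoxycarbonyl group in the methoxycarbonyl member, and the silyl group and the fluorine atom in the fluoro member.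

For either member a barrier is the height above the reactant at its lowest located minimum; no structure is optimised anew for either level: the geometries are those of B3LYP-D3(BJ)/def2-SVP; every barrier below is an electronic energy in the gas phase; which barrier is the lower is said only for gaps over 1.0 kcal/mol.

At B3LYP-D3(BJ)/def2-SVP the calculation gives 16.0 kcal/mol for the methoxycarbonyl member and 19.8 kcal/mol for the fluoro member: the methoxycarbonyl member has the lower barrier, by 3.8 kcal/mol.

At B3LYP-D3(BJ)/def2-TZVP, the methoxycarbonyl member has a barrier of 15.8 kcal/mol and the fluoro member one of 19.1 kcal/mol; the methoxycarbonyl member's is the lower by 3.3 kcal/mol.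

The barriers move by -0.2 kcal/mol for the methoxycarbonyl member and by -0.7 kcal/mol for the fluoro member between B3LYP-D3(BJ)/def2-SVP and B3LYP-D3(BJ)/def2-TZVP: the gap (the fluoro member's barrier less the methoxycarbonyl member's) goes from +3.8 kcal/mol to +3.3 kcal/mol and so moves by 0.5 kcal/mol.

Among 132 counted pairs that 107 reactions of the class form, the same change of level moves a barrier by 0.4 kcal/mol in the median and a pair's gap by 0.3 kcal/mol, sizes without sign; eight of ten gaps move by 0.6 kcal/mol or less; 98 of the pairs have a gap that is called at B3LYP-D3(BJ)/def2-SVP: at B3LYP-D3(BJ)/def2-TZVP the order is kept in 93 of these, turned round in none and too close to call in 5; the count takes in this pair too.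

Where a further pair of the class comes in, the estimate of the gap at B3LYP-D3(BJ)/def2-TZVP is the gap at B3LYP-D3(BJ)/def2-SVP, to within 0.6 kcal/mol in eight cases of ten; a barrier by itself moves by 0.4 kcal/mol in the median, more than a gap (0.3 kcal/mol) but less than twice as far; these numbers leave aside how near either level comes to the truth.

For this pair the gap's move is 0.5 kcal/mol: within the 0.6 kcal/mol that covers eight cases of ten; the order of the two holds, with the methoxycarbonyl member the lower at B3LYP-D3(BJ)/def2-SVP as at B3LYP-D3(BJ)/def2-TZVP.

How often such an estimate holds was counted on some computed cases of the class; for further cases it may hold less often.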